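`C[CH2:4][S:1][S@@:9](c1c(F)c(F)c(F)c(F)c1F)=[O:5]`

Start with the groups around the reacting atoms. C4 carries a methyl group and two hydrogens, one of them H4, and it is bonded to S1. S1 is bonded to S9, and S9 carries O5, drawn with a double bond, and a pentafluorophenyl group. The whole step as drawn: `C[CH2:4][S:1][S@@:9](c1c(F)c(F)c(F)c(F)c1F)=[O:5]>>C[CH:4]=[S:1].Fc1c(F)c(F)c([S:9][OH:5])c(F)c1F`. The step drawn here, read from left to right, is a syn elimination of a thiosulfinate over five centres, giving a thiocarbonyl compound and a sulfenic acid.

Reading the two sides against each other, H4 has left C4 and sits on O5 in the product, and the link between the two sulfurs is gone. So H4-O5 forms, while H4-C4 and S1-S9 break. C4-S1 rises to a double bond, and S9-O5 drops to a single bond. How long are the three forming and breaking bonds at the transition state? Do they all move at one rate, or does one stand apart? How high is the climb, and where does the step end?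

At the transition state the reacting atoms form a ring of five atoms: H4, C4, S1, S9 and O5. The optimised structure has 1.24 Å for H4-O5 and 1.36 Å for H4-C4 and 2.62 Å for S1-S9 at the transition state. For comparison, the starting material has an H4-C4 distance of 1.10 Å at the reactant end of the path and an S1-S9 distance of 2.24 Å. The sulfenic acid has an H4-O5 distance of 0.98 Å at the product end of the path. How is H4 lined up with S9 across C4-S1? The saddle point has an angle H4-C4-S1-S9 of 3° at the transition state.

Now the bonding. The charges are IAO charges and the bond orders are of Wiberg's kind, in the IAO basis, at B3LYP-D3(BJ)/def2-SVP. The three forming and breaking bonds have made 53% of their change in bond order on average at the transition state, and at the transition state, H4-O5, H4-C4 and S1-S9 are about equally far along. Along the path H4-C4 and H4-O5 change together. Which of the two breaking bonds keeps the greater bond order? The bond order of H4-C4 at the transition state, 0.44, is larger than that of S1-S9, 0.38. The two bonds drawn as changing between single and double stand at a bond order of 1.38 for C4-S1 at the transition state and a bond order of 1.11 for S9-O5. The saddle point is central, and the path runs in one stage.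

What moves in the mode that carries the system over the saddle point? The calculation finds a single imaginary frequency of 1323i cm-1. H4-C4 makes up 51% of the stretching of the three forming and breaking bonds in the imaginary mode, and H4-O5 makes up 49% of the stretching of the three forming and breaking bonds in the imaginary mode. S1-S9 makes up 0% of the stretching of the three forming and breaking bonds in the imaginary mode.

What happens to the charge on the sulfur and oxygen of the starting group? The sulfur has 0.99 e on S9 at the reactant end of the path and then 0.73 e on S9 at the transition state. The oxygen has -0.78 e on O5 at the reactant end of the path and then -0.64 e on O5 at the transition state.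

Now the energy. The level is ωB97M-V/def2-TZVP//B3LYP-D3(BJ)/def2-SVP in the gas phase, the energies are given in free energy (low modes after Grimme, 1 M) and a barrier is counted from the minimum at the reactant end of the path, unless something else is named. The step costs a 22.7 kcal/mol barrier at ωB97M-V/def2-TZVP//B3LYP-D3(BJ)/def2-SVP in the gas phase, in free energy (low modes after Grimme, 1 M), above the minimum at the reactant end of the path. It ends with an 8.0 kcal/mol reaction energy at ωB97M-V/def2-TZVP//B3LYP-D3(BJ)/def2-SVP in the gas phase, in free energy (low modes after Grimme, 1 M), between the minima at the two ends of the path.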